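How evenly do the two carbon-nitrogen bonds of a three-membered ring give way when the ring sheds its nitrogen?

The step as drawn is `CC[O:7][C:8]1(CC(F)F)[N:4]=[N:1]1>>CC[O:7][C:8]CC(F)F.[N:4]#[N:1]`.

As drawn, from left to right, this step is a loss of dinitrogen from a diazirine to a carbene.

The starting material is a three-membered ring with one carbon and two nitrogens. The ring carbon C8 carries two groups: an ethoxy group, bound through O7, and a two-carbon chain that ends in two fluorines. N1 and N4 are the same kind of atom in the drawing, each bound to C8 and to the other nitrogen. Both C8-N4 and C8-N1 must break. The pair N4 and N1 stays joined, drawn double in the ring and triple in the departing molecule. C8 keeps O7 and the chain.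

That leaves several open questions. Do the two ring bonds stretch alike, or does one give way further at the top of the path? What happens meanwhile at the nitrogen pair and at the oxygen? How high is the climb, and where does the step end?

Begin with the lengths. The calculation starts from C8-N4 at 1.45 Å at the reactant end of the path and C8-N1 at 1.46 Å. The structure at the top of the path, with a single imaginary frequency of 527i cm-1, has C8-N4 at 1.67 Å and C8-N1 at 2.00 Å at the transition state.

Length alone gives no measure of how far each bond has come, and bond orders can help here. In this text, by bond order is meant the Wiberg bond order in the IAO basis, by charge the IAO charge, at B3LYP-D3(BJ)/def2-SVP. For the two ring bonds, the bond order of C8-N4 at the transition state, 0.74, is larger than that of C8-N1, 0.55. C8-N4 stands at 21% of its change in bond order at the transition state, and C8-N1 stands at 41% of its change in bond order. C8-N1 is further along than C8-N4 at the transition state. The motion at the saddle point tells the same pair apart: of the stretching of the two breaking bonds in the imaginary mode, C8-N1 makes up 60%. The computed path carries a synchronicity of 0.68 at the transition state.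

Where does this structure lie between the two ends? On average the two breaking bonds stand at 31% of their change in bond order at the transition state, and the transition state is early. The path has a single stage.

Now the nitrogen pair and the oxygen. The saddle point has an N4-N1 bond order of 2.25 at the transition state and an O7-C8 bond order of 1.23.

And the ring carbon itself? The calculation pairs C8 with a charge of 0.33 e at the reactant end of the path with C8 with a charge of 0.17 e at the transition state.

That leaves the energy. Here the level is M06-2X/def2-TZVP//B3LYP-D3(BJ)/def2-SVP in the gas phase, energies are told in electronic energy and a barrier is measured from the reactant at its lowest located minimum, save where something else is named.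

How high is the climb? The calculation puts it at a 30.0 kcal/mol barrier at M06-2X/def2-TZVP//B3LYP-D3(BJ)/def2-SVP in the gas phase, in electronic energy, above the reactant at its lowest located minimum.

Where does the step end? The carbene and dinitrogen, once apart, come out at a -6.8 kcal/mol reaction energy at M06-2X/def2-TZVP//B3LYP-D3(BJ)/def2-SVP in the gas phase, in electronic energy, between the separate, relaxed molecules of the two sides.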